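Student: What has to happen, bond by bond, in `c1csc([C:2]#[N+:4][O-:5])c1.C/[CH:7]=[CH:6]\Br>>C[C@H:7]1[O:5][N:4]=[C:2](c2cccs2)[C@H:6]1Br`?

Tutor: Two bonds form, C2-C6 and O5-C7. As drawn, C2-N4 drops to a double bond and C6-C7 drops to a single bond. As drawn, from left to right, this step is a 1,3-dipolar cycloaddition of a nitrile oxide to an alkene. Partner A is `[O-:5][N+:4]#[C:2]c1cccs1`, which bears C2, N4 and O5, and partner B is `C/[CH:7]=[CH:6]\Br`, which bears C6 and C7.

Now read the surroundings of the reacting atoms. The thiophene ring sits on C2, the bromine on C6 and the methyl group on C7. The new bonds close a ring through C2, N4, O5, C7 and C6. Several questions are open. How long are the new bonds at the transition state? Which partner gives up electrons on the way there? What does it cost to bend each partner into shape? How high is the climb, and where does the step end?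

Begin with the geometry. The optimised structure has 2.20 Å for C2-C6 and 2.25 Å for O5-C7 at the transition state. The closed ring has a C2-C6 distance of 1.50 Å at the product end of the path and an O5-C7 distance of 1.44 Å.

In what follows, by bond order is meant the Wiberg bond order in the IAO basis, by charge the IAO charge, at B3LYP-D3(BJ)/def2-SVP. How far has each new bond come, then? C2-C6 has covered 30% of the way to its product bond order at the transition state, and O5-C7 has covered 26% of the way to its product bond order. On average the two forming bonds stand at 28% of their change in bond order. Placed between reactant and product, the saddle point is early. Among the bonds already drawn, the calculation has C2-N4 with a bond order of 2.03 at the transition state, C6-C7 with a bond order of 1.59 and O5-N4 with a bond order of 1.39. Along the way from reactants to product, the path has a single stage. The motion across the saddle point comes with a single imaginary frequency of 444i cm-1. In that mode, C2-C6 makes up 68% of the stretching of the two forming bonds in the imaginary mode, and O5-C7 makes up 32% of the stretching of the two forming bonds in the imaginary mode.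

Which partner gives up electrons? Partner B has given up 0.03 e of charge at the transition state, and partner A has taken up 0.03 e of charge at the transition state. On the orbital side, the gap from the HOMO of partner A to the LUMO of partner B at B3LYP-D3(BJ)/def2-SVP, 6.3 eV, is larger than the gap from the HOMO of partner B to the LUMO of partner A at B3LYP-D3(BJ)/def2-SVP, 5.0 eV.

Energies come next. For these, here the level is ωB97M-V/def2-TZVP//B3LYP-D3(BJ)/def2-SVP in the gas phase, energies are told in free energy (low modes after Grimme, 1 M) and a barrier is measured from the separated molecules, save where something else is named. Bending each partner into its transition-state shape carries a price, and the electronic distortion energy of partner A at B3LYP-D3(BJ)/def2-SVP in the gas phase, 20.0 kcal/mol, is larger than that of partner B, 6.1 kcal/mol. Set against that price is an electronic interaction energy of -16.0 kcal/mol between the two distorted partners at the transition state at B3LYP-D3(BJ)/def2-SVP in the gas phase.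

The climb to the saddle point comes out as a 26.2 kcal/mol barrier at ωB97M-V/def2-TZVP//B3LYP-D3(BJ)/def2-SVP in the gas phase, in free energy (low modes after Grimme, 1 M), above the separated molecules. At the end of the step stands a reaction energy of -34.8 kcal/mol at ωB97M-V/def2-TZVP//B3LYP-D3(BJ)/def2-SVP in the gas phase, in free energy (low modes after Grimme, 1 M), between the separate, relaxed molecules of the two sides.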